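Problem. Carbamic acid `NC(=O)O` and isobutene `C=C(C)C` combine to a four-membered cyclic ether: `N[C:7](O)=[O:1].C[C:6](C)=[CH2:9]>>C[C:6]1(C)[C:7](N)(O)[O:1][CH2:9]1`. How high is the barrier of this addition, and what is its reaction energy? For the convention, energies are given in electronic energy at B3LYP-D3/TZVP in the gas phase, unless something else is named, and a barrier is counted from the separate reactants, each as the data set optimised it on its own. The energies are the RGD1 data set's own, at B3LYP-D3/TZVP; the set assigned the saddle point to this reaction with a trained classifier and reports no path followed from it at a DFT level; bond orders and charges are ours, at B3LYP-D3(BJ)/def2-SVP on the data set's geometries.

Solution. I read the structures before anything else. In the reactants, C7 is the carbonyl carbon of the acid; it carries an amino group, a hydroxyl group and the doubly bonded O1. In the alkene, C6 carries the two methyl groups and C9 is the methylene end. In the product, C6, C7, O1 and C9 make up a ring of four atoms, with the amino and hydroxyl groups still on C7 and both methyl groups still on C6.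

Which bonds change? Setting reactants and product side by side: C6-C7 forms and C9-O1 forms. C6-C9 drops to a single bond, and C7-O1 drops to a single bond. Which atoms bond is a real question here, since the alkene has two different ends; the product drawing answers it, with the dimethyl-bearing carbon on the carbonyl carbon and the methylene end on oxygen.

What kind of transition state is this? The four reacting atoms form a ring of four atoms there. How close are the two pairs of atoms that become bonded? The calculation gives 2.09 Å for C6-C7 and 1.88 Å for C9-O1 at the transition state.

How much bonding is there at those distances? A note on definitions: bond orders are Wiberg bond orders in the IAO basis and charges are IAO charges, at B3LYP-D3(BJ)/def2-SVP on the data set's geometries. The two new bonds come out as C6-C7 with a bond order of 0.35 at the transition state and C9-O1 with a bond order of 0.41. The two former double bonds come out as C6-C9 with a bond order of 1.26 and C7-O1 with a bond order of 1.15. As shares of the whole change: C6-C7 has made 38% of its change in bond order, and C9-O1 has made 43% of its change in bond order. Where does that place the saddle point between the two sides? The calculation's verdict is that the saddle point is central.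

How is the charge spread over the ring of four? On the carbonyl pair the calculation gives 0.59 e on C7 at the transition state and -0.59 e on O1. On the alkene pair it gives -0.15 e on C6 and -0.06 e on C9.

Now, how high is the climb? The calculation gives a barrier of 60.4 kcal/mol in electronic energy at B3LYP-D3/TZVP in the gas phase (above the separate reactants, each as the data set optimised it on its own). And where does the product stand? The calculation gives a reaction energy of 15.4 kcal/mol in electronic energy at B3LYP-D3/TZVP in the gas phase (between the molecules of the two sides, each as the data set optimised it on its own). What does the ring opening back to acid and alkene cost? For that direction the calculation gives a reverse barrier of 45.0 kcal/mol in electronic energy at B3LYP-D3/TZVP in the gas phase (above the product as the data set optimised it on its own).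

Answer: a barrier of 60.4 kcal/mol in electronic energy at B3LYP-D3/TZVP in the gas phase (above the separate reactants, each as the data set optimised it on its own); a reaction energy of 15.4 kcal/mol in electronic energy at B3LYP-D3/TZVP in the gas phase (between the molecules of the two sides, each as the data set optimised it on its own). A second calculation, at the more reliable ωB97M-V/def2-TZVP//B3LYP-D3(BJ)/def2-SVP and with each molecule at its lowest located minimum, gives this step a forward barrier of 68.6 kcal/mol.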